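Which bonds have to be made and broken between the labelled atoms of `O=[S:7]1(=O)[CH2:2][CH:8]=[CH:4][C@@H:1]1c1ccccc1Cl>>O=[S:7]=O.Clc1ccccc1/[CH:1]=[CH:4]/[CH:8]=[CH2:2]`?

As drawn, from left to right, this step is a cheletropic loss of sulfur dioxide from a 3-sulfolene to a diene.

Two bonds break: C2-S7 and C1-S7, the links that hold the sulfur in the ring. C2-C8 rises to a double bond and C4-C1 rises to a double bond, while C8-C4 drops to a single bond.

What is the molecule on the left? It is a five-membered ring of S7, C2, C8, C4 and C1, with two oxygens on S7 and a double bond between C8 and C4.

What stands at the reacting atoms? C2 bears two hydrogens, and C8 and C4 bear one hydrogen each. C1 bears one hydrogen and a phenyl ring with chlorine ortho to the point of attachment. C1 is also the stereocentre of the ring, drawn with a defined configuration.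

What stands on the right? There are two separate molecules. One is sulfur dioxide, made up of S7 and its two oxygens. The other is an open-chain diene with the carbons in the order C1, C4, C8, C2, and C2 is its terminal methylene carbon. C1 is now an alkene carbon, and C4-C1 is drawn E, with the chlorinated ring and C8 on opposite sides.

The comparison is of electronic energies in the gas phase; by reaction energy is meant the difference between the separate, relaxed molecules of the two sides; one set of geometries, optimised at B3LYP-D3(BJ)/def2-SVP, serves both levels.

For this step the calculation gives a reaction energy of 4.1 kcal/mol at B3LYP-D3(BJ)/def2-SVP and of 7.8 kcal/mol at B3LYP-D3(BJ)/def2-TZVP, a shift of +3.7 kcal/mol.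

In this class, with 493 steps counted, the shift has a median of +4.1 kcal/mol, eight of ten from +2.3 kcal/mol to +5.6 kcal/mol; among those counted, this step lies inside that span.

As to a further step of the class, add 4.1 kcal/mol to its reaction energy at B3LYP-D3(BJ)/def2-SVP to estimate the one at B3LYP-D3(BJ)/def2-TZVP, allowing 1.8 kcal/mol (how far the span above reaches from its median); such a margin covers the move from one level to the other and says nothing of the error left at the second.

On this step: 4.1 kcal/mol plus 4.1 kcal/mol gives 8.2 kcal/mol; the calculation at B3LYP-D3(BJ)/def2-TZVP has 7.8 kcal/mol, a gap of 0.4 kcal/mol, inside the margin.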